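Start with the drawing, since that is what a bench chemist has in hand. The step as drawn is `C=C/C=C/[c:8]1o[cH:5][cH:9][cH:4]1.O=C1C=C(Br)C(=O)[CH:2]=[CH:3]1>>C=C/C=C/[C@@:8]12O[C@@H:5]([CH:9]=[CH:4]1)[C@H:3]1C(=O)C=C(Br)C(=O)[C@@H:2]21`. On the furan ring, C8 carries the open-chain side chain with its two double bonds and sits next to the ring oxygen. C5 is the other carbon on that oxygen, and it carries a hydrogen. On the quinone ring, C2 and C3 each carry a hydrogen, and each sits next to a carbonyl group. The bromine stands on the other ring double bond, on the carbon next to the carbonyl that is joined to C2.

As drawn, from left to right, this step is a Diels-Alder reaction.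

C8-C2 and C5-C3 are the new bonds. C2-C3 drops to a single bond, C8-C4 and C9-C5 drop to single bonds, and C4-C9 rises to a double bond. In the product the furan oxygen bridges C8 and C5, and the side chain stays as drawn. The saddle point between the two ends is endo.

How high is the climb to that saddle point? And what does "the barrier" mean when one saddle point can be quoted as several numbers?

A convention comes first: unless something else is named, barriers are counted from the separated molecules and given in electronic energy, in the gas phase, at ωB97M-V/def2-TZVP//B3LYP-D3(BJ)/def2-SVP. On that footing the calculation places the saddle point at a barrier of 12.5 kcal/mol above the separated molecules, in electronic energy at ωB97M-V/def2-TZVP//B3LYP-D3(BJ)/def2-SVP in the gas phase. Next on the ladder comes a barrier of 13.6 kcal/mol above the separated molecules, in electronic energy with zero-point energy at ωB97M-V/def2-TZVP//B3LYP-D3(BJ)/def2-SVP in the gas phase.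

The enthalpy of activation is the heat that has to go in, at constant pressure, to bring the starting molecules up to the saddle point. For this pair that heat comes to a barrier of 13.0 kcal/mol above the separated molecules, in enthalpy at ωB97M-V/def2-TZVP//B3LYP-D3(BJ)/def2-SVP in the gas phase. At B3LYP-D3(BJ)/def2-SVP in the gas phase, enthalpy in place of electronic energy moves the barrier, counted from the separated molecules, by 0.5 kcal/mol: the two values count as about the same.

Free energy is the next rung, and here the computed value is a barrier of 27.6 kcal/mol above the separated molecules, in free energy (harmonic, 1 atm) at ωB97M-V/def2-TZVP//B3LYP-D3(BJ)/def2-SVP in the gas phase. At B3LYP-D3(BJ)/def2-SVP in the gas phase, free energy (harmonic, 1 atm) in place of electronic energy raises the barrier, counted from the separated molecules, by 15.1 kcal/mol. Treat the low modes the other way and the step shows a barrier of 28.6 kcal/mol above the separated molecules, in free energy (low modes after Grimme, 1 atm) at ωB97M-V/def2-TZVP//B3LYP-D3(BJ)/def2-SVP in the gas phase. The standard state is the last setting, and there the two treatments give a barrier of 25.7 kcal/mol above the separated molecules, in free energy (harmonic, 1 M) at ωB97M-V/def2-TZVP//B3LYP-D3(BJ)/def2-SVP in the gas phase and a barrier of 26.7 kcal/mol above the separated molecules, in free energy (low modes after Grimme, 1 M) at ωB97M-V/def2-TZVP//B3LYP-D3(BJ)/def2-SVP in the gas phase.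

From where is the barrier counted? The calculation also has a barrier of 20.4 kcal/mol above the complex of the two partners, in electronic energy at ωB97M-V/def2-TZVP//B3LYP-D3(BJ)/def2-SVP in the gas phase. The free-energy count from the same complex stands at a barrier of 22.1 kcal/mol above the complex of the two partners, in free energy (low modes after Grimme, 1 M) at ωB97M-V/def2-TZVP//B3LYP-D3(BJ)/def2-SVP in the gas phase. Counted from the complex of the two partners the barrier in electronic energy at B3LYP-D3(BJ)/def2-SVP in the gas phase is 11.5 kcal/mol higher than counted from the separated molecules. Keep basis-set superposition in mind: with a double-zeta basis, partners that sit close use each other's basis functions, so the complex and the saddle point both come out a few kcal/mol too low relative to the separated molecules.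

Where does the step lead? The path has a reaction energy of 11.5 kcal/mol between the minima at the two ends of the path, in electronic energy at B3LYP-D3(BJ)/def2-SVP in the gas phase. The step has a reaction energy of 0.3 kcal/mol between the minima at the two ends of the path, in electronic energy at ωB97M-V/def2-TZVP//B3LYP-D3(BJ)/def2-SVP in the gas phase.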